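The ring in which the bonds change holds five atoms, and the drawn reaction names them: `CC[N+:8](=[CH2:7])[O-:4].C[N:2]=[CH2:6]>>CC[N:8]1[CH2:7][N:2](C)[CH2:6][O:4]1`. As drawn, from left to right, this step is a 1,3-dipolar cycloaddition of a nitrone to an imine. On the left, C7 stands double-bonded to N8, which carries the positive formal charge, an ethyl group and O4 with its negative formal charge. In the partner, N2 bears a methyl group and stands double-bonded to C6. Reading across the arrow, C7-N2 is a new bond and O4-C6 is a new bond, and these close the ring of C7, N8, O4, C6 and N2. C7-N8 drops to a single bond, and N2-C6 drops to a single bond. The transition state has the endo shape.

What has to be known before anyone quotes a barrier for this step? Which kind of energy is meant, and from which method? From what zero is it counted? How far does the figure move when one of these choices changes, and what does a surrounding medium do to it?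

The terms come first: what follows is electronic energy at ωB97M-V/def2-TZVP on geometries from B3LYP-D3(BJ)/def2-SVP in the gas phase wherever nothing else is named, with each barrier counted from the separated molecules. The saddle point of this step carries a barrier of 9.9 kcal/mol in electronic energy above the separated molecules at ωB97M-V/def2-TZVP//B3LYP-D3(BJ)/def2-SVP in the gas phase.

A sceptic asks next whether the separated molecules are the right zero to trust. The reactant end of the path is a complex of the two partners, a minimum of its own. How high does the saddle point stand over that complex? The same saddle point also carries a barrier of 14.5 kcal/mol in electronic energy above the complex of the two partners at ωB97M-V/def2-TZVP//B3LYP-D3(BJ)/def2-SVP in the gas phase. And how far apart do the two zeros lie on the level of the geometries? Counted from the complex of the two partners the barrier in electronic energy at B3LYP-D3(BJ)/def2-SVP in the gas phase is 6.1 kcal/mol higher than counted from the separated molecules. The depth of the complex is no sharp number here: in a double-zeta basis close partners borrow each other's basis functions, and that lowers both the complex and the transition state by a few kcal/mol against the separated molecules.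

Now the zero stays put and the method changes. What does each method make of one and the same set of structures? Keeping the structures of the saddle point and of the minima on both sides as B3LYP-D3(BJ)/def2-SVP gave them, the barrier in electronic energy above the separated molecules in the gas phase is 5.7 kcal/mol at B3LYP-D3(BJ)/def2-SVP, 5.9 kcal/mol at B3LYP-D3(BJ)/6-31G(d), 6.8 kcal/mol at M06-2X/6-31G(d), 10.0 kcal/mol at ωB97X-D/6-311+G(d,p) and 9.9 kcal/mol at ωB97M-V/def2-TZVP. Take the shift against the level of the geometries, one method at a time. Going from B3LYP-D3(BJ)/def2-SVP to B3LYP-D3(BJ)/6-31G(d)//B3LYP-D3(BJ)/def2-SVP, in electronic energy in the gas phase, moves the barrier, counted from the separated molecules, by 0.2 kcal/mol, which counts as about the same. Next, going from B3LYP-D3(BJ)/def2-SVP to M06-2X/6-31G(d)//B3LYP-D3(BJ)/def2-SVP, in electronic energy in the gas phase, raises the barrier, counted from the separated molecules, by 1.1 kcal/mol. Then, going from B3LYP-D3(BJ)/def2-SVP to ωB97X-D/6-311+G(d,p)//B3LYP-D3(BJ)/def2-SVP, in electronic energy in the gas phase, raises the barrier, counted from the separated molecules, by 4.3 kcal/mol.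

What remains to be tested is the surrounding medium. What happens to the barrier with a continuum around the molecules? Going from the gas phase to a conductor-like polarizable continuum model of toluene at B3LYP-D3(BJ)/def2-SVP, in electronic energy, raises the barrier, counted from the separated molecules, by 1.4 kcal/mol. Does the choice of continuum model matter? Going from the gas phase to the SMD (solvation model based on density) continuum model of toluene at B3LYP-D3(BJ)/def2-SVP, in electronic energy, moves the barrier, counted from the separated molecules, by 0.4 kcal/mol, which counts as about the same. And with the other solvent? Going from the gas phase to a conductor-like polarizable continuum model of acetonitrile at B3LYP-D3(BJ)/def2-SVP, in electronic energy, raises the barrier, counted from the separated molecules, by 2.6 kcal/mol. Last, going from the gas phase to the SMD (solvation model based on density) continuum model of acetonitrile at B3LYP-D3(BJ)/def2-SVP, in electronic energy, raises the barrier, counted from the separated molecules, by 1.3 kcal/mol.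

Where does the step lead? The path has a -16.1 kcal/mol reaction energy in electronic energy between the minima at the two ends of the path at B3LYP-D3(BJ)/def2-SVP in the gas phase. The ring closes with a -20.6 kcal/mol reaction energy in electronic energy between the minima at the two ends of the path at ωB97M-V/def2-TZVP//B3LYP-D3(BJ)/def2-SVP in the gas phase.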